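The groups that sit on or next to the reacting atoms can be read directly from the drawn reaction, `O=Cc1cccc([C:4]#[N+:8][S-:2])c1.[CH:5]#[CH:3]>>O=Cc1cccc(-[c:4]2[n:8][s:2][cH:3][cH:5]2)c1`. The step drawn here, read from left to right, is a 1,3-dipolar cycloaddition of a nitrile sulfide to an alkyne.

The nitrile sulfide is `O=Cc1cccc([C:4]#[N+:8][S-:2])c1`, and its partner is the alkyne `[CH:5]#[CH:3]`, acetylene itself. In the nitrile sulfide the reacting chain runs C4, N8, S2. C4 is drawn triply bonded to N8, N8 carries a formal positive charge, and S2, at the end of the chain, carries a formal negative charge. N8 and S2 bear no substituent. C4 bears a benzene ring, attached directly, and this ring is its one substituent. On that ring a formyl group stands meta to the carbon that bears C4: a single ring carbon lies between the two substituted positions. The formyl group therefore sits on no reacting atom, and it appears unchanged in the product. On the alkyne, C5 and C3 each bear one hydrogen and nothing else apart from each other. The two ends of the alkyne are alike as drawn, so the same product is drawn whichever end meets C4; the labels simply name one choice.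

Two bonds form in the same step. C4-C5 joins the aryl-bearing carbon of the nitrile sulfide to one alkyne carbon, and S2-C3 joins the terminal sulfur to the other. No bond breaks as drawn. C4-N8 and C5-C3 are both drawn as triple bonds on the left and as ring bonds on the right. The product `O=Cc1cccc(-[c:4]2[cH:5][cH:3][s:2][n:8]2)c1` carries no formal charges. Its new ring has five members, and read round it the atoms run C4, N8, S2, C3, C5 and back to C4. In that ring C4 keeps the benzene ring and stands between N8 and C5, S2 stands between N8 and C3, and C5 and C3 each keep their hydrogen.

The drawing ends there: it gives the bonds that change and the groups around them, and it gives no position along the path. How far have C4-C5 and S2-C3 come at the saddle point of this step, and where does that stand among the steps of its class?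

Energies are electronic, at B3LYP-D3(BJ)/def2-SVP in the gas phase, counted from the complex of the two partners; how far a bond has come means the share made of its change in Wiberg bond order between the path's two ends. 12.6 kcal/mol up to the saddle point, -77.4 kcal/mol from end to end of the path. At the saddle point C4-C5 measures 2.28 Å (bond order 0.24) and S2-C3 measures 2.78 Å (bond order 0.22). On the mean the two forming bonds have come 18% of their way at the saddle point; the 205 steps of its class computed alike show a median of 18%, eight of ten between 16% and 20%: this step lies inside that span. These steps split at their median reaction energy, -75.4 kcal/mol: the more downhill half has its saddle points at a median of 17%, the other half at 19%: in this class the bonds have come less far at the saddle points of the more downhill steps; this step is of the more downhill half. Beside two other classes computed alike, from the most downhill on, each with its median reaction energy and the median of how far the bonds have come at its saddle points: this step's class, 205 steps: -75.4 kcal/mol, 18%; a [3,3]-sigmatropic rearrangement of an allylic imidate to an amide (the Overman type), 90 steps: -19.1 kcal/mol, 45%; a cheletropic loss of sulfur dioxide from a 3-sulfolene to a diene, 408 steps: +1.1 kcal/mol, 54%. On a next step of this step's class allow for 2 points to either side of the class's median: eight of ten or more of its steps lie within that; less far the more downhill that next step is. At the more reliable ωB97M-V/def2-TZVP the median reaction energy for this step's class would be about -83 kcal/mol in place of -75.4 kcal/mol. At ωB97M-V/def2-TZVP the median reaction energy for the cheletropic loss of sulfur dioxide from a 3-sulfolene to a diene would be about +14 kcal/mol in place of +1.1 kcal/mol.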